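Let us start with what sits on the ring. The reactant `C[C@@:4]1(C(F)(F)F)[CH2:5][C:9](=O)[O:1]1` is a four-membered ring. C4 carries a methyl group and a trifluoromethyl group, and it is bonded to the ring oxygen O1. Its neighbour C5 is a methylene carbon. C5 is joined to C9, the carbonyl carbon, and C9 is bonded to O1 as well. The second oxygen on C9 is the carbonyl oxygen, and it stays outside the ring. On the right of the board we write the products, the alkene `[CH2:5]=[C:4](C)C(F)(F)F` and `O=[C:9]=[O:1]`. Comparing the two sides, we see that two bonds break, C4-O1 and C5-C9. C5-C4 rises to a double bond in the alkene, and O1-C9 rises to a double bond in the carbon dioxide.

Before we look at any number, let us hear how a forecaster read these drawings. The forecaster reasoned that C4-O1 would lengthen first. It reasoned that this departure was the softer coordinate and that the groups on C4 could support partial charge separation. C5-C9 should hold on until the carbonyl oxygen could take up the electron density. The forecaster pictured a transition state with C4-O1 much elongated and C5-C9 only beginning to stretch. It judged that the ring would be breached there and that the second bond would still be far from gone. That should place the transition state in the middle of the reaction coordinate. The path should then run in a single stage. The methyl group was thought to support positive character at C4. The forecaster expected the trifluoromethyl group to counteract that support and to push the barrier up somewhat. It reasoned that carbon dioxide as a very stable leaving molecule would keep the barrier moderate.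

Now we turn to the calculation. The level is B3LYP-D3(BJ)/def2-SVP in the gas phase and the energies are given in electronic energy, unless something else is named; a barrier is counted from the minimum at the reactant end of the path. The bond orders are of Wiberg's kind, in the IAO basis. We mark two points on the path, and at each we keep an eye on the energy and on the two ring bonds that break. What do those bonds look like at the first mark? 51% into the stretch of the path in which the bonds change, the electronic energy at B3LYP-D3(BJ)/def2-SVP in the gas phase stands at 39.3 kcal/mol above the minimum at the reactant end of the path; C5-C9 is 1.77 Å long (bond order 0.61), C4-O1 is 2.08 Å long (0.29). Next we ask where the top of the path lies. The transition state lies at 56% of the stretch of the path in which the bonds change. At that top the calculation gives a barrier of 40.0 kcal/mol in electronic energy above the minimum at the reactant end of the path at B3LYP-D3(BJ)/def2-SVP in the gas phase. Right beside it we write a barrier of 45.3 kcal/mol in electronic energy above the minimum at the reactant end of the path at ωB97M-V/def2-TZVP//B3LYP-D3(BJ)/def2-SVP in the gas phase. The blind forecast of 45.0 kcal/mol for the barrier in electronic energy above the minimum at the reactant end of the path at B3LYP-D3(BJ)/def2-SVP in the gas phase lies 5.0 kcal/mol over the calculated value. As for the position of the saddle point, the blind forecast that the transition state would be central does not hold: judged by how far the bond changes have come, the transition state is late.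

Let us move on to the product side of the top and look at the same two bonds. 72% into the stretch of the path in which the bonds change, the electronic energy at B3LYP-D3(BJ)/def2-SVP in the gas phase stands at 33.8 kcal/mol above the minimum at the reactant end of the path; C5-C9 is 1.96 Å long (bond order 0.28), C4-O1 is 2.20 Å long (0.06). How do C4-O1 and C5-C9 divide the stretch between them? C4-O1 reaches half of its change at 41% of the stretch of the path in which the bonds change, and C5-C9 reaches half of its change at 59% of that stretch. C4-O1 is further along than C5-C9 at the transition state. On the matter of sequence, the blind forecast that C4-O1 would change before C5-C9 along the path has the numbers leaning in its favour: they put C4-O1 ahead, though not by enough on every measure for a firm call. For the shape of the whole path, the forecast that the path would run in one stage holds: along the path the bonds change in one stage.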